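`FC(F)[C:7]#[C:9][CH2:6][O:1][CH:2]=[CH2:8]`

The ring to look at has six atoms, O1, C2, C8, C7, C9 and C6, and it belongs to this reaction: `FC(F)[C:7]#[C:9][CH2:6][O:1][CH:2]=[CH2:8]>>FC(F)[C:7]([CH2:8][CH:2]=[O:1])=[C:9]=[CH2:6]`. The step drawn here, read from left to right, is a propargyl Claisen-type [3,3]-sigmatropic rearrangement to an allene. Left side, `[CH2:8]=[CH:2][O:1][CH2:6][C:9]#[C:7]C(F)F`: an open-chain ether, with O1 bonded to the vinyl carbon C2 and to the methylene carbon C6. C8 is the terminal methylene of the vinyl group, and C7 is the alkyne carbon that bears the difluoromethyl group. Right side, `[CH2:6]=[C:9]=[C:7]([CH2:8][CH:2]=[O:1])C(F)F`: one open chain with an aldehyde at one end and an allene at the other. C8-C7 is the new bond, a carbon-carbon bond. O1-C6 breaks, and that is the bond lost from the ether. C2-O1 rises to a double bond, the aldehyde carbonyl. C8-C2 drops to a single bond, which leaves C8 as a methylene between C2 and C7. C6-C9 rises to a double bond, and the triple bond C9-C7 becomes a double bond. C9 is now the central allene carbon, and C6 is the terminal methylene.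

Everything here is at B3LYP-D3(BJ)/def2-SVP in the gas phase, the geometries and harmonic frequencies too; a reaction energy here is the product side's energy less the reactant side's, taken between the reactant and the product, each at its lowest located minimum; the class is one in which one molecule becomes another. This step's reaction energy is -27.8 kcal/mol in electronic energy and -28.8 kcal/mol with zero-point energy: a correction of -1.0 kcal/mol. With the count of molecules unchanged no vibration is won from free motion or lost to it; each vibration holds zero-point energy even at absolute zero, and the correction comes from how stiff the vibrations are on either side. Over 14,077 computed steps of every class in which one molecule becomes another (up to 26 non-hydrogen atoms), 0.0 kcal/mol is the median correction, and from -0.9 kcal/mol to +1.8 kcal/mol lie four in five; without a class to go by, the estimate is the electronic reaction energy itself, give or take 1.8 kcal/mol. -0.9 kcal/mol is the median correction of 197 counted steps of this one class; four in five of them lie from -1.2 kcal/mol to -0.3 kcal/mol; the step told here stands inside that range. The reaction energy with zero-point energy of a further step of this class is estimated by its electronic reaction energy less 0.9 kcal/mol, the margin being 0.6 kcal/mol, as far as that range reaches from the median; neither margin says how accurate a reaction energy is at this level: each measures the spread of the correction. On this step the coarser rule adds nothing: -27.8 kcal/mol against -28.8 kcal/mol computed, 1.0 kcal/mol apart, inside the coarser rule's margin of 1.8 kcal/mol. By the class's rule the estimate is -27.8 kcal/mol less 0.9 kcal/mol, or -28.7 kcal/mol: a gap of 0.1 kcal/mol to the computed -28.8 kcal/mol, inside that rule's margin of 0.6 kcal/mol; here the class's rule comes nearer.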